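`CC[C:7](C)=[N+:4]=[N-:5].c1cc([C:2]#[CH:6])co1`

Let us stand at the board and read the two molecules as drawn. In the diazo compound, C7 carries a methyl group and an ethyl group, and it is joined to N4, which is joined in turn to the terminal N5. N4 bears the formal positive charge and N5 the formal negative charge. In the alkyne, C2 carries a furan ring, bound through a ring carbon that is not next to the ring oxygen, and C6 at the other end of the triple bond carries a hydrogen.

Written out in full, we have `CC[C:7](C)=[N+:4]=[N-:5].c1cc([C:2]#[CH:6])co1>>CC[C@@:7]1(C)[N:4]=[N:5][CH:6]=[C:2]1c1ccoc1`. As drawn, from left to right, this step is a 1,3-dipolar cycloaddition of a diazo compound to an alkyne.

Now we mark what the drawing demands. Two bonds form, C7-C2 and N5-C6, and they close a ring through C7, N4, N5, C6 and C2. C7-N4 drops to a single bond, and C2-C6 is drawn double on the right where it is triple on the left. On the right, C7 keeps its methyl and ethyl groups and has four single bonds, C2 keeps the furan ring, and C6 keeps its hydrogen. The formal charges on N4 and N5 are gone from the drawing on the right.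

We follow the path from the left-hand side to the right, with our attention on the stretch in which C7-C2 and N5-C6 change. Where on that stretch does the transition state lie? The transition state is reached at 32% of the stretch of the path in which the bonds change.

We need one convention on the board for the next question: by bond order is meant the Wiberg bond order in the IAO basis, by charge the IAO charge. How far have C7-C2 and N5-C6 come at the transition state? At the transition state the two forming bonds stand, on average, at 26% of their change in bond order; under 40% counts as early and over 60% as late, so it is early; the per cent of the stretch measures something else, the place on the way.

Unless something else is named, barriers are counted from the complex of the two partners and given in electronic energy, in the gas phase, at B3LYP-D3(BJ)/def2-SVP. How high is the barrier to this transition state? The calculation gives a barrier of 15.3 kcal/mol in electronic energy above the complex of the two partners at B3LYP-D3(BJ)/def2-SVP in the gas phase. Beside it stands a barrier of 16.7 kcal/mol in electronic energy above the complex of the two partners at ωB97M-V/def2-TZVP//B3LYP-D3(BJ)/def2-SVP in the gas phase.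

Let us now put one finger on C7 and C2, and another on N5 and C6. Once 52% of the stretch of the path in which the bonds change lies behind, the electronic energy at B3LYP-D3(BJ)/def2-SVP in the gas phase has come to 8.3 kcal/mol above the complex of the two partners; C7-C2 measures 2.10 Å (bond order 0.53), N5-C6 measures 2.00 Å (0.58). Then, for the same atoms, once 96% of that stretch lies behind, the energy has come to -38.3 kcal/mol; C7-C2 measures 1.61 Å (bond order 0.93), N5-C6 measures 1.52 Å (1.02).

The point at 96% of that stretch is not the path's end: its energy stands 12.5 kcal/mol above the minimum at the product end of the path. The step has a reaction energy that comes to -50.8 kcal/mol in electronic energy between the minima at the two ends of the path at B3LYP-D3(BJ)/def2-SVP in the gas phase.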